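The forecaster saw the structures, the bonds that change, the level and the medium. It saw no number of the calculation. So I begin where it began, with the drawing. I read the step as drawn: `CC(C)C[C:9]([C:3](C)=[O:10])=[C:2]=[O:4].C[C:1]#[CH:6]>>CC(C)C[c:9]1[c:3](C)[o:10][c:1](C)[cH:6][c:2]1=[O:4]`.

As drawn, from left to right, this step is a [4+2] cycloaddition of an alpha-oxoketene with an alkyne to a 4H-pyran-4-one.

Partner A is `C[C:3](=[O:10])[C:9](=[C:2]=[O:4])CC(C)C`, which bears C2, C3, O4, C9 and O10, and partner B is `[CH:6]#[C:1]C`, which bears C1 and C6.

I walk along partner A. C9 bears the isobutyl group. C9 is double-bonded to C2, and C2 is double-bonded to O4. C9 also carries C3, which bears a methyl group and a double bond to O10. Now partner B. C1 bears a methyl group. C6 bears a hydrogen. C1 and C6 share a triple bond. Two bonds must form: O10-C1 and C2-C6. The product has a six-membered ring with one oxygen in it. In the product C2 keeps O4 as a carbonyl. That is all the drawing gives me.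

Now I follow the forecaster's reasoning. The forecaster reasoned that C2 was the most electrophilic site. It reasoned that C6 would be the better nucleophilic end of the alkyne because the positive character would then sit on C1 beside the methyl group. It expected C2-C6 bonding to lead and O10-C1 closure to lag. It expected C2-C6 to stand at a distance typical of a forming carbon-carbon bond in a polarized cycloaddition. It expected O10-C1 to be considerably longer at the transition state. The forecaster judged that propyne would be an unactivated partner with no heteroatom to push electron density. It reasoned that this would raise the barrier. It expected the loss of the cumulene and the gain of the flat product ring to pull the barrier back down. It pictured one bond well on its way and the other just starting in a step that should run strongly downhill. The forecaster concluded that the transition state would be central.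

Now the calculation. What follows is electronic energy at ωB97M-V/def2-TZVP on geometries from B3LYP-D3(BJ)/def2-SVP in the gas phase wherever nothing else is named, with each barrier counted from the separated molecules. I start with the whole step. The step has a -59.8 kcal/mol reaction energy in electronic energy between the separate, relaxed molecules of the two sides at ωB97M-V/def2-TZVP//B3LYP-D3(BJ)/def2-SVP in the gas phase. Then the height of the pass. The climb comes out as a barrier of 22.1 kcal/mol in electronic energy above the separated molecules at ωB97M-V/def2-TZVP//B3LYP-D3(BJ)/def2-SVP in the gas phase. The blind forecast of 25.0 kcal/mol for the barrier in electronic energy above the separated molecules at ωB97M-V/def2-TZVP//B3LYP-D3(BJ)/def2-SVP in the gas phase was 2.9 kcal/mol too high.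

Next I go to the geometry of the saddle point. I take the carbon-carbon contact first. The optimised transition state has a C2-C6 distance of 1.98 Å at the transition state. The forecast of 2.05 Å for C2-C6 was 0.07 Å too long, which counts as a hit. Now the contact to oxygen. The same structure has an O10-C1 distance of 2.34 Å. The forecast of 2.55 Å for O10-C1 was 0.21 Å too long. I note where the two bonds end up, at a C2-C6 distance of 1.46 Å at the product end of the path and an O10-C1 distance of 1.35 Å.

I turn to the frontier orbitals. For partner A the calculation places the HOMO of partner A at -6.7 eV at B3LYP-D3(BJ)/def2-SVP and the LUMO of partner A at -1.3 eV at B3LYP-D3(BJ)/def2-SVP. For partner B it places the HOMO of partner B at -7.3 eV at B3LYP-D3(BJ)/def2-SVP and the LUMO of partner B at 1.3 eV at B3LYP-D3(BJ)/def2-SVP. Which pairing has the narrower gap? The gap from the HOMO of partner B to the LUMO of partner A at B3LYP-D3(BJ)/def2-SVP, 6.0 eV, is smaller than the gap from the HOMO of partner A to the LUMO of partner B at B3LYP-D3(BJ)/def2-SVP, 8.0 eV.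

Now the electrons. I fix my terms before I go on: by bond order is meant the Wiberg bond order in the IAO basis, by charge the IAO charge, at B3LYP-D3(BJ)/def2-SVP. Partner B has given up 0.21 e of charge at the transition state. Partner A has taken up 0.21 e of charge at the transition state. I check this atom by atom. At the ketene end I compare C2 with a charge of 0.48 e at the reactant end of the path and C2 with a charge of 0.41 e at the transition state. On the alkyne I compare C1 with a charge of 0.00 e at the reactant end of the path and C1 with a charge of 0.14 e at the transition state.

One question is left: how far have the bonds come? The path runs in one stage. The saddle point carries a bond order of 0.39 for C2-C6 at the transition state and a bond order of 0.11 for O10-C1. C2-C6 stands at 36% of its change in bond order, and O10-C1 stands at 11% of its change in bond order. Along the path C2-C6 changes before O10-C1. I look at the bonds of the reactants too. The backbone of partner A shows a bond order of 1.63 for O10-C3 at the transition state, a bond order of 1.19 for C3-C9 and a bond order of 1.41 for C9-C2. The ketene end and partner B show a bond order of 1.89 for C2-O4 and a bond order of 2.44 for C1-C6. The two forming bonds have made 23% of their change in bond order on average. The blind forecast that the transition state would be central does not hold: the transition state is early.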